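Let me start with what these two routes share. Both begin from the same pair of molecules, and I write them down: the diene `C/[CH:6]=[CH:3]/[CH:1]=[CH:9]/C` and the aldehyde `FC[CH:8]=[O:2]`. Each end of the diene, C6 and C9, carries a methyl group. C8 of the aldehyde carries the fluoromethyl group, and O2 is its oxygen. The change as drawn on one of the paths is `C/[CH:6]=[CH:3]/[CH:1]=[CH:9]/C.FC[CH:8]=[O:2]>>C[C@H:6]1[CH:3]=[CH:1][C@@H:9](C)[O:2][C@@H:8]1CF`.

I read the bonds off that drawing. C6-C8 forms. C9-O2 forms. That makes two new bonds, and the labels fix the pairing: the aldehyde carbon goes to C6, the aldehyde oxygen goes to C9. Now the rest of the skeleton. C3-C1 rises to a double bond. C6-C3 drops to a single bond. C1-C9 drops to a single bond. C8-O2 drops to a single bond as well. I walk round the product: C6, C3, C1, C9, O2, C8, and back to C6. That is a ring of six atoms, with the double bond between C3 and C1. The methyl groups stay on C6 and C9. The fluoromethyl group stays on C8, and nothing inside it changes in the drawing.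

Now the fork. Both paths make the same bonds, and I commit to that. What separates them is a name: exo and endo. The exo path leads to `C[C@@H]1C=C[C@H](C)[C@@H](CF)O1`. The endo path leads to `C[C@@H]1C=C[C@H](C)O[C@@H]1CF`. I compare the two drawings atom by atom. The ring is the same and the connections are the same. The stereocentres are drawn differently, and that is all I can read from the structures alone.

The structures stop there, and I write down what is open. How long are the two forming bonds at each transition state? How high is each barrier above the shared start? Which path comes out favoured? What does each product come to in energy? Is there anything in the geometry that goes along with the barriers? I answer these one at a time.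

Exo comes up for inspection now. At its saddle point the reacting atoms form a ring of six. The optimised structure has C6-C8 at 2.09 Å and C9-O2 at 2.03 Å at the exo transition state. I write that down and turn to the other path, whose reacting atoms also form a ring of six. The endo saddle point has C6-C8 at 2.03 Å and C9-O2 at 2.04 Å at the endo transition state.

I also want to place each saddle point along its own path, and I fix my terms for that: bond orders are Wiberg bond orders in the IAO basis, at B3LYP-D3(BJ)/def2-SVP. On placement, the transition state is central in both paths.

Energies next. I need the height of each saddle point, and I pin down the convention once: unless something else is named, an energy here is an electronic energy at ωB97M-V/def2-TZVP on geometries from B3LYP-D3(BJ)/def2-SVP in the gas phase and a barrier is counted from the separated molecules. Setting the two paths side by side, from the exo path to the endo path the barrier in electronic energy above the separated molecules at ωB97M-V/def2-TZVP//B3LYP-D3(BJ)/def2-SVP in the gas phase goes down by 3.4 kcal/mol, from 23.3 kcal/mol to 19.9 kcal/mol. On the fork itself, the endo path is favoured over the exo path, of the paths computed.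

I check the level used for the geometries too. There, the barrier in electronic energy above the separated molecules at B3LYP-D3(BJ)/def2-SVP in the gas phase on the endo path, 14.0 kcal/mol, is lower than that on the exo path, 16.6 kcal/mol.

Now the far side of each path, the two products I compared atom by atom. In the calculation, the reaction energy in electronic energy between the separate, relaxed molecules of the two sides at ωB97M-V/def2-TZVP//B3LYP-D3(BJ)/def2-SVP in the gas phase on the endo path, -29.8 kcal/mol, is lower than that on the exo path, -28.1 kcal/mol.

Back to the two saddle points, one question at a time. I take what they share in one line: the two paths are about the same in the C9-O2 distance, the share of its change in bond order that C6-C8 has made and the share of its change in bond order that C9-O2 has made, all at the transition state. The next bond to ask about is C6-C8, the link between the methyl-bearing end of the diene and the aldehyde carbon. C6-C8 at the endo transition state, 2.03 Å, is shorter than that bond at the exo transition state, 2.09 Å.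

Does the barrier go along with the C6-C8 distance at the transition state?

In this pair the lower barrier in electronic energy above the separated molecules at ωB97M-V/def2-TZVP//B3LYP-D3(BJ)/def2-SVP in the gas phase goes with the shorter C6-C8 distance at the transition state.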